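Look closely at the drawing, everyone: `c1(c(OC)[c:4]c(c(-c2c(cno2)-c2ccc(Br)cc2)c1)OC[CH:2]=[CH2:3])CC>>COc1[c:4]2[C@@H:2](COc2c(-c2oncc2-c2ccc(cc2)Br)cc1CC)[CH2:3]`. What do you see at C4? It is the radical carbon of the benzene ring, and it bears no hydrogen. One ring neighbour of C4 carries the methoxy group, and you will find the allyl ether oxygen on the other. That oxygen holds a methylene group, which is bonded to C2, and C2 is double-bonded to the terminal carbon C3. Elsewhere on the benzene ring sit an ethyl group and a bromophenyl-bearing heterocycle.

What happens here is an attack of an aryl radical on an allyl group that closes a five-membered ring.

What has to change? One bond forms, C2-C4, and no bond breaks. C3-C2 falls to a single bond, and the product carries its radical on C3, a methylene end. In the product, you see the benzene ring fused to a new five-membered ring that holds the ether oxygen.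

Now ask yourself: how far apart are the two reacting carbons at the transition state, and what does the double bond look like there? The reactant has C3-C2 of length 1.32 Å at the path's reactant end. At the transition state you find C2-C4 at 2.25 Å in the transition state and C3-C2 at 1.35 Å at the saddle. The product has C2-C4 measuring 1.52 Å at the path's end and C3-C2 at 1.49 Å at the end of the path.

How high is the climb, then? For the energies, the measure is gas-phase free energy (298 K, 1 atm, low modes after Grimme), from the reactant-side minimum. The origin of both energies and geometries is the neural network potential OrbMol v2. This step has a barrier that comes to 4.8 kcal/mol. And where does it end? The computation finds a -29.1 kcal/mol reaction energy from start to end of the path. The path was followed from one initial conformer. The potential stands in for ωB97M-V in def2-TZVPD.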